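`C[c:3]1[n:7][n:10][cH:8][n:11][n:4]1.CC(=O)[C:5]#[CH:2]`

A methyl group sits on C3 of `C[c:3]1[n:7][n:10][cH:8][n:11][n:4]1`, and C8 carries a hydrogen. An acetyl group sits on C5 of `CC(=O)[C:5]#[CH:2]`, and C2 is the terminal carbon with its hydrogen. I note the ring. It has six atoms, four of them nitrogen. C3 and C8 are linked through N7 and N10 on one side and through N4 and N11 on the other. C5 and C2 share the triple bond.

The whole step as drawn is `C[c:3]1[n:7][n:10][cH:8][n:11][n:4]1.CC(=O)[C:5]#[CH:2]>>CC(=O)[C:5]1=[CH:2][C@@H:8]2[N:10]=[N:7][C@@:3]1(C)[N:4]=[N:11]2`.

The step drawn here, read from left to right, is a Diels-Alder reaction of an azine with an alkyne.

Two bonds must form: C3-C5 and C8-C2. Both are carbon-carbon bonds. The drawn product shows C5-C2 as a double bond. N4-N11 and N7-N10 are drawn as double bonds there too.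

Now the expectations from these structures. Two new bonds in one event should give a path of one stage through one transition state. The forecaster reasoned that no bond would break in this step. The forecaster reasoned that C8 would be the more electrophilic ring carbon. It mistook C2 for the more nucleophilic alkyne carbon, though the acetyl group on C5 makes C2 the electrophilic one. On the forecaster's premises, C8-C2 should form ahead of C3-C5. The forecaster argued that the methyl group on C3 would delay C3-C5 further. The forecaster judged the polarity of the acetylated alkyne to be less than ideal for this ring. That methyl group should add to the barrier as well. The forecaster expected both forming bonds to be still long at the transition state. It concluded that the transition state would be central.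

I fix my terms before I walk the path. Unless the sentence names something else, read every energy as electronic energy at B3LYP-D3(BJ)/def2-SVP in the gas phase and every barrier as measured from the complex of the two partners. Charges are IAO charges and bond orders are Wiberg bond orders in the IAO basis.

I start from the reactant end and keep my eye on C3-C5 and C8-C2. Once 3% of the stretch of the path in which the bonds change lies behind, the electronic energy at B3LYP-D3(BJ)/def2-SVP in the gas phase has come to 12.2 kcal/mol above the complex of the two partners; C3-C5 measures 2.69 Å (bond order 0.05), C8-C2 measures 2.51 Å (0.07).

Where does the transition state lie? The transition state lies at 39% of the stretch of the path in which the bonds change.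

I check the same two bonds at that point. Once 39% of the stretch of the path in which the bonds change lies behind, the electronic energy at B3LYP-D3(BJ)/def2-SVP in the gas phase has come to 21.8 kcal/mol above the complex of the two partners; C3-C5 measures 2.32 Å (bond order 0.25), C8-C2 measures 2.06 Å (0.38).

I want the height of this saddle point next. The calculation gives a barrier that comes to 23.5 kcal/mol in electronic energy above the complex of the two partners at ωB97M-V/def2-TZVP//B3LYP-D3(BJ)/def2-SVP in the gas phase. The path itself has a barrier that comes to 21.8 kcal/mol in electronic energy above the complex of the two partners at B3LYP-D3(BJ)/def2-SVP in the gas phase. The blind forecast of 23.0 kcal/mol for the barrier in electronic energy above the complex of the two partners at B3LYP-D3(BJ)/def2-SVP in the gas phase lies 1.2 kcal/mol over the calculated value and counts as a hit.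

Now the place of that point on the way. The blind forecast that the transition state would be central does not hold: early or late is judged here by the bond orders: on average the two forming bonds have come 30% of their way at the transition state (early under 40%, late over 60%), which makes it early; the place on the way, in per cent of the stretch, is a second measure.

Do C3-C5 and C8-C2 change together or one after the other? The blind forecast that C8-C2 would change before C3-C5 along the path has the numbers leaning its way: they put C8-C2 ahead, though not by enough on every measure for a firm call.

How many stages does the path have? The forecast that the path would run in one stage holds: the path has a single stage.

The path goes on beyond the point at 39% of the stretch of the path in which the bonds change: the energy there is still 56.8 kcal/mol above the minimum at the product end of the path. The calculation finds a -35.0 kcal/mol reaction energy in electronic energy between the minima at the two ends of the path at B3LYP-D3(BJ)/def2-SVP in the gas phase.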